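`CC[C:3]#[N+:1][N-:6]C.C[N:5]=[CH2:9]`

Two bonds have to form, C3-N5 and N6-C9, in the step `CC[C:3]#[N+:1][N-:6]C.C[N:5]=[CH2:9]>>CC[C:3]1=[N:1][N:6](C)[CH2:9][N:5]1C`. N5-C9 drops to a single bond, and C3-N1 goes from the triple bond drawn on the left to the double bond drawn on the right. On the left, N1 carries the plus charge and N6 the minus charge; the product is drawn without charges, and its new ring has five atoms.

As drawn, from left to right, this step is a 1,3-dipolar cycloaddition of a nitrile imine to an imine.

How high is the saddle point between these structures? Which kind of energy is being quoted, and from which zero is the height counted?

What follows is electronic energy at ωB97M-V/def2-TZVP on geometries from B3LYP-D3(BJ)/def2-SVP in the gas phase wherever nothing else is named, with each barrier counted from the separated molecules. The calculation finds a barrier of 5.8 kcal/mol in electronic energy above the separated molecules at ωB97M-V/def2-TZVP//B3LYP-D3(BJ)/def2-SVP in the gas phase.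

What happens to that height once zero-point energy enters? The same saddle point then has a barrier of 7.0 kcal/mol in electronic energy with zero-point energy above the separated molecules at ωB97M-V/def2-TZVP//B3LYP-D3(BJ)/def2-SVP in the gas phase.

And in enthalpy? Here the climb comes to a barrier of 6.4 kcal/mol in enthalpy above the separated molecules at ωB97M-V/def2-TZVP//B3LYP-D3(BJ)/def2-SVP in the gas phase.

What does the step to free energy bring? For the same saddle point, the calculation arrives at a barrier of 19.0 kcal/mol in free energy (harmonic, 1 atm) above the separated molecules at ωB97M-V/def2-TZVP//B3LYP-D3(BJ)/def2-SVP in the gas phase.

How much hangs on the treatment of the low modes? Treated after Grimme, those modes give a barrier of 19.4 kcal/mol in free energy (low modes after Grimme, 1 atm) above the separated molecules at ωB97M-V/def2-TZVP//B3LYP-D3(BJ)/def2-SVP in the gas phase.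

Which standard state is meant also has to be settled. The molar standard state refers each dissolved species to a fixed concentration, where the other refers each species to a fixed gas pressure. On the molar footing, the harmonic treatment gives a barrier of 17.1 kcal/mol in free energy (harmonic, 1 M) above the separated molecules at ωB97M-V/def2-TZVP//B3LYP-D3(BJ)/def2-SVP in the gas phase. The Grimme treatment on that footing gives a barrier of 17.5 kcal/mol in free energy (low modes after Grimme, 1 M) above the separated molecules at ωB97M-V/def2-TZVP//B3LYP-D3(BJ)/def2-SVP in the gas phase.

From where else can the count begin? The two partners form a complex, and this minimum at the reactant end of the path is a starting point of its own. Counted from there, the calculation has a barrier of 11.2 kcal/mol in electronic energy above the complex of the two partners at ωB97M-V/def2-TZVP//B3LYP-D3(BJ)/def2-SVP in the gas phase. For free energy, this starting point carries a barrier of 14.4 kcal/mol in free energy (harmonic, 1 atm) above the complex of the two partners at ωB97M-V/def2-TZVP//B3LYP-D3(BJ)/def2-SVP in the gas phase.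

Where does the step lead? The ring closure carries a -55.8 kcal/mol reaction energy in electronic energy between the minima at the two ends of the path at B3LYP-D3(BJ)/def2-SVP in the gas phase. The path ends with a -62.7 kcal/mol reaction energy in electronic energy between the minima at the two ends of the path at ωB97M-V/def2-TZVP//B3LYP-D3(BJ)/def2-SVP in the gas phase.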